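Which bonds have to be made and broken on the way across `COC(OC)[C:4]#[N+:8][CH-:9]/[C:5](C)=[N:6]/C>>COC(OC)[c:4]1[n:6](C)[c:5](C)[cH:9][n:8]1`?

As drawn, from left to right, this step is a ring closure of a C-imidoyl nitrile ylide to an imidazole.

One bond is new on the right: C4-N6 forms. No connection between two atoms is lost. C4, N8, C9, C5 and N6 lie in a row along the open chain on the left, and the new bond joins the two ends of that row.

What is each molecule? The left side holds one open-chain molecule with two formal charges: plus on N8 and minus on C9. The right side holds one neutral molecule, an imidazole, whose five-membered ring contains two nitrogen atoms.

Which drawn bonds change their order? Take the ring on the right with its double bonds written in one place. C4-N8, a triple bond on the left, is a double bond on the right. C5-N6 is double on the left and drops to a single bond. C9-C5 is single on the left and rises to a double bond. The formal charges on N8 and C9 are gone on the right.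

What sits at the two atoms of the new bond? C4 bears a dimethoxymethyl group, a carbon with two methoxy groups and one hydrogen. N6 bears a methyl group.

Geometries, harmonic frequencies and energies are all computed at B3LYP-D3(BJ)/def2-SVP in the gas phase; both reaction energies are differences between the reactant and the product, each at its lowest located minimum, product side less reactant side; throughout this class one molecule becomes another; each species counts as an ideal gas at 1 atm, 298.15 K. The electronic reaction energy of this step, -63.8 kcal/mol, becomes -60.0 kcal/mol in free energy: the correction amounts to +3.8 kcal/mol. By itself the entropy term is +1.6 kcal/mol: no molecule is gained or lost, so little free motion is traded for vibration or back; the remaining +2.2 kcal/mol of the correction comes from zero-point energy and thermal enthalpy. Whatever the class, over 14,077 computed steps in which one molecule becomes another, the largest with 26 non-hydrogen atoms, the corrections have their median at 0.0 kcal/mol; -1.7 kcal/mol to +2.8 kcal/mol holds four in five; for a step whose class is not counted, that gives: the electronic reaction energy as it stands, margin 2.8 kcal/mol. Among 43 counted steps of this class the median correction is +4.9 kcal/mol; +4.0 kcal/mol to +5.7 kcal/mol holds four in five; this step's own correction lies under that range. On a further step of the class the estimate of the reaction energy in free energy is its electronic reaction energy plus 4.9 kcal/mol, give or take 0.9 kcal/mol (how far that range reaches from its median); a margin here is on the correction alone, not on the reaction energy's own accuracy. On this step the coarser rule adds nothing: -63.8 kcal/mol against -60.0 kcal/mol computed, 3.8 kcal/mol apart, outside the coarser rule's margin of 2.8 kcal/mol. With the class's median instead, -63.8 kcal/mol plus 4.9 kcal/mol makes -58.9 kcal/mol, 1.1 kcal/mol away from the computed -60.0 kcal/mol, outside the class's margin of 0.9 kcal/mol; of the two the class's rule lands nearer.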